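`C[Si](C)(C)[CH:2]=[N+:9]=[N-:6].C[C:1]1=[CH:8]C(=O)OC1=O`

On the diazo side, C2 carries a trimethylsilyl group and one hydrogen and is doubly bonded to N9, which bears the formal positive charge; N9 is doubly bonded in turn to the terminal N6, which bears the formal negative charge. On the alkene side, the double bond C1-C8 lies in the five-membered ring of a cyclic anhydride: C1 carries a methyl group and one ring carbonyl carbon, and C8 carries one hydrogen and the other ring carbonyl carbon. The reaction as drawn is `C[Si](C)(C)[CH:2]=[N+:9]=[N-:6].C[C:1]1=[CH:8]C(=O)OC1=O>>C[Si](C)(C)[C@H:2]1[N:9]=[N:6][C@@H:8]2C(=O)OC(=O)[C@:1]12C`. As drawn, from left to right, this step is a 1,3-dipolar cycloaddition of a diazo compound to an alkene. C2 and N6 are the two ends of the three-atom diazo chain, and C1 and C8 are the two carbons of the alkene. The bond C2-C1 forms between the silyl-bearing carbon and the methyl-bearing ring carbon. The bond N6-C8 forms between the terminal nitrogen and the ring carbon that bears hydrogen. C2-N9 drops to a single bond, and C1-C8 drops to a single bond. The carbonyl groups and the ring oxygen of the anhydride are untouched by these changes, as are the methyl group and the carbon-silicon bond. New in the product is a five-membered ring of C2, N9, N6, C8 and C1, fused to the anhydride ring along C1-C8, with the two nitrogens joined by a double bond and free of formal charge. C1 now bears four carbon neighbours, and C2, C8 and C1 are all drawn as stereocentres. Electronic energies in the gas phase, barriers from the separated molecules; both levels on geometries from B3LYP-D3(BJ)/def2-SVP. 21.2 kcal/mol at B3LYP/def2-SVP, 9.9 kcal/mol at B3LYP-D3(BJ)/def2-SVP: this step's barrier moves by -11.3 kcal/mol between the two. Over 633 steps of the class, computed alike, that change has a median of -8.4 kcal/mol; its middle eight tenths run from -10.2 kcal/mol to -6.8 kcal/mol: this step lies under the lower end of that span. In eight of ten or more of these steps the class's median, added to the barrier at B3LYP/def2-SVP, gave the barrier at B3LYP-D3(BJ)/def2-SVP to within 1.8 kcal/mol: on a next step of the class computed alike allow for that much. On this step itself 21.2 kcal/mol with the median added gives 12.8 kcal/mol, 2.9 kcal/mol from the 9.9 kcal/mol at B3LYP-D3(BJ)/def2-SVP: outside that allowance.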